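The forecaster pictured one motion that would close a ring. What has to be known first is what the drawing joins to what: `c1ccc([C:8]#[N+:5][S-:7])cc1.CCOC[C:2]#[CH:3]>>CCOC[c:2]1[s:7][n:5][c:8](-c2ccccc2)[cH:3]1`. The step drawn here, read from left to right, is a 1,3-dipolar cycloaddition of a nitrile sulfide to an alkyne. Partner A is `[S-:7][N+:5]#[C:8]c1ccccc1`, which bears N5, S7 and C8, and partner B is `[CH:3]#[C:2]COCC`, which bears C2 and C3.

The structures alone tell this much. C8 carries the phenyl ring and is joined to N5, and N5 is joined to the terminal S7. C2 carries the ethoxymethyl group, and C3 is the end of the alkyne that bears a hydrogen. The new bonds are C8-C3 and S7-C2. The drawn product holds a five-membered ring with one sulfur and one nitrogen in it.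

What could be said from there, with no calculation at hand? The forecaster reasoned that the ethoxymethyl group would make C3 the more nucleophilic end of the alkyne, and that this end would suit the electrophilic C8. C8-C3 was therefore expected to be a close contact at the saddle point. The forecaster thought that the large soft sulfur would reach C2 from farther out, and that S7-C2 would stay long at that point. And the height of the climb? The forecaster argued that a reactive dipole and a stabilised ring should keep the electronic barrier down. It reasoned that bringing two molecules together in one ordered step would add a free-energy penalty from entropy. The forecaster concluded that the saddle point would be early, since the step should be strongly exergonic and the forming bonds should still be long.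

Each of these claims needs testing, and distances are the plainest place to begin. How far apart do the reacting atoms stand? The calculation has C8-C3 at 1.44 Å at the product end of the path, and the optimised saddle point has C8-C3 at 2.27 Å at the transition state. The forecast of 2.20 Å for C8-C3 is 0.07 Å shorter than the calculated value and counts as a hit. The other new bond needs the same check. The optimised structures have S7-C2 at 1.73 Å at the product end of the path and S7-C2 at 2.79 Å at the transition state. The forecast of 2.55 Å for S7-C2 is 0.24 Å shorter than the calculated value.

A distance leaves a question open: how much bonding does it carry? The bond orders are of Wiberg's kind, in the IAO basis and the charges are IAO charges, at B3LYP-D3(BJ)/def2-SVP. The bond order of C8-C3 at the transition state, 0.24, and that of S7-C2, 0.20, are about the same. C8-N5 and C3-C2 are both drawn triple in the reactants. What remains of them at the saddle point? The optimised structure carries a bond order of 2.16 for C8-N5 at the transition state and a bond order of 2.62 for C3-C2. How much of the road to the product has been covered? C8-C3 has covered 20% of the way to its product bond order at the transition state, and S7-C2 has covered 17% of the way to its product bond order. The two forming bonds have made 18% of their change in bond order on average. Along the path the bonds change in one stage. On the position of the saddle point, the blind forecast that the transition state would be early holds: the saddle point is early.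

Which pair of frontier orbitals faces the narrower gap? Partner A offers the HOMO of partner A at -5.7 eV at B3LYP-D3(BJ)/def2-SVP and the LUMO of partner A at -1.9 eV at B3LYP-D3(BJ)/def2-SVP. Partner B offers the HOMO of partner B at -7.2 eV at B3LYP-D3(BJ)/def2-SVP and the LUMO of partner B at 0.6 eV at B3LYP-D3(BJ)/def2-SVP. The gap from the HOMO of partner B to the LUMO of partner A at B3LYP-D3(BJ)/def2-SVP, 5.3 eV, is smaller than the gap from the HOMO of partner A to the LUMO of partner B at B3LYP-D3(BJ)/def2-SVP, 6.3 eV.

Energies come next, and an energy means nothing until its terms are fixed. The setting, unless another is named: free energy (harmonic, 1 M), ωB97M-V/def2-TZVP//B3LYP-D3(BJ)/def2-SVP, the gas phase, with a barrier measured from the separated molecules. What does it cost to bend each molecule into its saddle-point shape? The electronic distortion energy of partner A at B3LYP-D3(BJ)/def2-SVP in the gas phase, 12.9 kcal/mol, is larger than that of partner B, 7.6 kcal/mol. What comes back from the contact between them? The calculation has an electronic interaction energy of -14.1 kcal/mol between the two distorted partners at the transition state at B3LYP-D3(BJ)/def2-SVP in the gas phase. The electronic climb appears as a barrier that comes to 6.3 kcal/mol in electronic energy above the separated molecules at B3LYP-D3(BJ)/def2-SVP in the gas phase. How much does a surrounding continuum matter to it? The barrier, counted from the separated molecules, rises by 2.7 kcal/mol on the way from the gas phase into the SMD (solvation model based on density) continuum model of acetonitrile, at B3LYP-D3(BJ)/def2-SVP, in electronic energy. The barrier, counted from the separated molecules, rises by 2.1 kcal/mol on the way from the gas phase into the SMD (solvation model based on density) continuum model of toluene, at B3LYP-D3(BJ)/def2-SVP, in electronic energy.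

What lies at the end of the path? The calculation arrives at a reaction energy that comes to -70.6 kcal/mol in free energy (harmonic, 1 M) between the separate, relaxed molecules of the two sides at ωB97M-V/def2-TZVP//B3LYP-D3(BJ)/def2-SVP in the gas phase.

One question remains: how high is the free-energy climb, and how much does the answer depend on the method? On the geometries optimised at B3LYP-D3(BJ)/def2-SVP, the saddle point's and those of the minima on both sides, the barrier in free energy (harmonic, 1 M) above the separated molecules in the gas phase comes to 15.8 kcal/mol at B3LYP-D3(BJ)/def2-SVP, 23.0 kcal/mol at B3LYP/6-31G(d), 21.6 kcal/mol at M06-2X/def2-TZVP, 21.5 kcal/mol at ωB97X-D/6-311+G(d,p) and 20.0 kcal/mol at ωB97M-V/def2-TZVP. The blind forecast of 25.0 kcal/mol for the barrier in free energy (harmonic, 1 M) above the separated molecules at ωB97M-V/def2-TZVP//B3LYP-D3(BJ)/def2-SVP in the gas phase lies 5.0 kcal/mol over the calculated value.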